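Start with what you can read off the drawing. One molecule, `CC(=O)[N-:3]/[N+:5](C)=[N:2]/C`, is a chain of three nitrogens. N3 at one end carries an acetyl group and the formal negative charge. N5 in the middle carries a methyl group and the formal positive charge. N2 at the other end carries a methyl group of its own. The partner, `C[C:4]#[CH:7]`, is an alkyne: C4 bears a methyl group and C7 bears a hydrogen.

What has to happen when these two meet? Each end nitrogen must bond to one alkyne carbon, and a ring of five atoms closes, with N5 as one of its members. Two bonds form on either path, and C4 and C7 stay joined throughout. Which way round can it go? There are two answers. On path 1, N2-C7 forms and N3-C4 forms: `CC(=O)[N-:3]/[N+:5](C)=[N:2]/C.C[C:4]#[CH:7]>>CC(=O)[N:3]1[N:5](C)[N:2](C)[CH:7]=[C:4]1C`. The product is `CC(=O)[N:3]1[C:4](C)=[CH:7][N:2](C)[N:5]1C`, where the acetyl-bearing N3 is joined to the methyl-bearing C4. On path 2, N2-C4 forms and N3-C7 forms, and the product is `CC(=O)[N:3]1[CH:7]=[C:4](C)[N:2](C)[N:5]1C`, where N3 is joined to C7, the carbon with the hydrogen. On both paths N2-N5, drawn double, drops to a single bond. You should keep track of one thing from here on: the carbon on which the acetyl-bearing nitrogen ends up.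

What would you expect from these structures alone? The forecaster reasoned from two effects. The forecaster thought that the acetyl group would be the largest substituent on the dipole. The forecaster reasoned that path 1 would bring that group and the methyl group of C4 into the same forming bond. It reasoned that path 2 would pair N3 with the unsubstituted C7 and the smaller N2 with C4. The forecaster judged that N3 would have the most nucleophilic lone-pair character of the dipole. It thought that C7 would have the larger frontier coefficient. The forecaster expected that the early contact would be N3 to C7, and that C4 would then close onto N2. The forecaster argued that both effects would point to path 2. The forecaster expected that path 2 would have the lower barrier by a clear margin.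

The level is ωB97M-V/def2-TZVP//B3LYP-D3(BJ)/def2-SVP in the gas phase and the energies are given in electronic energy, unless something else is named; a barrier is counted from the separated molecules. The blind forecast that path 2 would have the lower barrier does not hold: the barrier in electronic energy above the separated molecules at ωB97M-V/def2-TZVP//B3LYP-D3(BJ)/def2-SVP in the gas phase on path 1, 11.9 kcal/mol, is lower than that on path 2, 13.8 kcal/mol. On the size of the gap, the blind forecast of 2.5 kcal/mol for the gap by which path 2 would lie below the other, both barriers taken in electronic energy above the separated molecules at ωB97M-V/def2-TZVP//B3LYP-D3(BJ)/def2-SVP in the gas phase, came out 4.4 kcal/mol too large.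

Now follow each path to its saddle point. How far apart are the reacting atoms on path 1? N3-C4 at the transition state of path 1, 2.28 Å, is longer than N2-C7, 2.09 Å. And how far have these bonds come? Bond orders are Wiberg bond orders in the IAO basis, at B3LYP-D3(BJ)/def2-SVP. N2-C7 stands at 33% of its change in bond order at the transition state of path 1, and N3-C4 stands at 26% of its change in bond order.

What do you find on path 2? N2-C4 at the transition state of path 2, 2.18 Å, and N3-C7, 2.15 Å, are about the same. N2-C4 stands at 29% of its change in bond order at the transition state of path 2, and N3-C7 stands at 31% of its change in bond order. Reading these two values side by side, N3-C7 and N2-C4 are about equally far along at the transition state of path 2. Where do the two saddle points stand along their paths? The transition state is early in both paths.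

Now set the two saddle points side by side in energy. The barrier in electronic energy above the separated molecules at ωB97M-V/def2-TZVP//B3LYP-D3(BJ)/def2-SVP in the gas phase of path 2 lies 1.9 kcal/mol above that of path 1. Path 1 is favoured over path 2, of the paths computed.

What about the products at the far end of each path? The reaction energy in electronic energy between the separate, relaxed molecules of the two sides at ωB97M-V/def2-TZVP//B3LYP-D3(BJ)/def2-SVP in the gas phase on path 1, -64.2 kcal/mol, and that on path 2, -64.5 kcal/mol, are about the same.

And what does the method that supplied the geometries give for the barriers? The barrier in electronic energy above the separated molecules at B3LYP-D3(BJ)/def2-SVP in the gas phase on path 2, 8.2 kcal/mol, is higher than that on path 1, 5.6 kcal/mol.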